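In the reaction `COC(=O)[C:3]1=[C:6](c2ccccc2)[CH2:4][C:2](=[O:9])[CH2:1]1>>COC(=O)[C:3]([C:6](c1ccccc1)=[CH2:4])=[CH2:1].[C-:2]#[O+:9]`, the ester group sits on C3 and the phenyl ring on C6, the two carbons of the ring double bond. The ring of the reactant has five atoms. The carbonyl carbon C2 stands between the methylene carbons C1 and C4, with C1 bonded to C3 and C4 bonded to C6. The step drawn here, read from left to right, is a cheletropic loss of carbon monoxide from a cyclic ketone to a diene. Both C1-C2 and C4-C2 break, and C2 departs with O9. As drawn, C4-C6 and C3-C1 each rise to a double bond, while C6-C3 drops to a single bond.

From the structures one would expect a cyclic reorganisation of the electrons that needs no diradical. The forecaster reasoned that two strong carbon-carbon single bonds must be largely broken before the new pi bonds at C1 and C4 are in place. It expected conjugation of the phenyl ring and the ester group with the new diene to help the product somewhat. The same conjugation should help the saddle point to a lesser degree and put the barrier a little below that of the unsubstituted ring. The forecaster reasoned that the carbon-oxygen triple bond and the diene conjugation should almost repay the two broken sigma bonds.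

A convention comes first: unless something else is named, an energy here is an electronic energy at ωB97M-V/def2-TZVP on geometries from B3LYP-D3(BJ)/def2-SVP in the gas phase, and a barrier is counted from the reactant at its lowest located minimum. The calculation finds a 55.0 kcal/mol barrier in electronic energy above the reactant at its lowest located minimum at ωB97M-V/def2-TZVP//B3LYP-D3(BJ)/def2-SVP in the gas phase. The blind forecast of 46.0 kcal/mol for the barrier in electronic energy above the reactant at its lowest located minimum at ωB97M-V/def2-TZVP//B3LYP-D3(BJ)/def2-SVP in the gas phase came out 9.0 kcal/mol too low.

The starting point of the count can be moved. A second zero yields a 55.2 kcal/mol barrier in electronic energy above the minimum at the reactant end of the path at ωB97M-V/def2-TZVP//B3LYP-D3(BJ)/def2-SVP in the gas phase.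

The method can also be varied while the structures stay fixed. With the saddle point and the minima on both sides kept as optimised at B3LYP-D3(BJ)/def2-SVP, the barrier in electronic energy above the reactant at its lowest located minimum in the gas phase comes to 54.4 kcal/mol at B3LYP-D3(BJ)/def2-SVP, 52.5 kcal/mol at B3LYP-D3(BJ)/6-31G(d), 58.0 kcal/mol at ωB97X-D/def2-TZVP and 55.0 kcal/mol at ωB97M-V/def2-TZVP. Taken singly, set against B3LYP-D3(BJ)/def2-SVP, B3LYP-D3(BJ)/6-31G(d)//B3LYP-D3(BJ)/def2-SVP lowers the barrier, counted from the reactant at its lowest located minimum, by 2.0 kcal/mol, both in electronic energy in the gas phase. Set against B3LYP-D3(BJ)/def2-SVP, ωB97X-D/def2-TZVP//B3LYP-D3(BJ)/def2-SVP raises the barrier, counted from the reactant at its lowest located minimum, by 3.6 kcal/mol, both in electronic energy in the gas phase.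

Continuum solvent comes last, with two media and two models making four entries. Going from the gas phase to a conductor-like polarizable continuum model of toluene at B3LYP-D3(BJ)/def2-SVP, in electronic energy, raises the barrier, counted from the reactant at its lowest located minimum, by 1.2 kcal/mol, and going from the gas phase to the SMD (solvation model based on density) continuum model of toluene at B3LYP-D3(BJ)/def2-SVP, in electronic energy, raises the barrier, counted from the reactant at its lowest located minimum, by 3.1 kcal/mol. Going from the gas phase to a conductor-like polarizable continuum model of acetonitrile at B3LYP-D3(BJ)/def2-SVP, in electronic energy, raises the barrier, counted from the reactant at its lowest located minimum, by 2.1 kcal/mol, and going from the gas phase to the SMD (solvation model based on density) continuum model of acetonitrile at B3LYP-D3(BJ)/def2-SVP, in electronic energy, raises the barrier, counted from the reactant at its lowest located minimum, by 4.0 kcal/mol.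

The step leads to the diene `C=C(C(=C)c1ccccc1)C(=O)OC` and to `[C-]#[O+]`. The two ends of the path show a reaction energy of 23.8 kcal/mol in electronic energy between the minima at the two ends of the path at ωB97M-V/def2-TZVP//B3LYP-D3(BJ)/def2-SVP in the gas phase. The optimisation level shows a reaction energy of 28.9 kcal/mol in electronic energy between the minima at the two ends of the path at B3LYP-D3(BJ)/def2-SVP in the gas phase. The separated products show a reaction energy of 25.4 kcal/mol in electronic energy between the separate, relaxed molecules of the two sides at ωB97M-V/def2-TZVP//B3LYP-D3(BJ)/def2-SVP in the gas phase. The blind forecast of 6.0 kcal/mol for the reaction energy in electronic energy between the separate, relaxed molecules of the two sides at ωB97M-V/def2-TZVP//B3LYP-D3(BJ)/def2-SVP in the gas phase came out 19.4 kcal/mol too low.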